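To the forecaster, the drawn structures suggested a shift of one carbon between two neighbouring atoms. The reactant is `[H]/N=C(\C)C(=C)N=C`, and with labels it reads `[H]/N=[C:9](\C)[C:8](=C)[N:5]=[CH2:1]`. C9 bears a methyl group and an imine nitrogen, and it is bonded to C8. C8 in turn bears a terminal methylene group and the nitrogen N5, and N5 is doubly bonded to the methylene carbon C1. In the product, `[H]/N=[C:9](\C)[N+:5](=[CH2:1])[C-:8]=C`, C9 is attached to N5. The bond C9-N5 forms and the bond C8-C9 breaks, and the three atoms C8, C9 and N5 make up the three-membered ring of the transition state. As drawn, N5 in the product carries a formal positive charge and C8 a formal negative one.

The forecaster reasoned from those formal charges. It thought that turning a neutral conjugated molecule into a charge-separated one should cost energy in the absence of any surrounding medium. The forecaster argued that the carbanion on C8 would draw only slight support from the adjacent double bond. It reasoned that the positive nitrogen would be supported by its neighbours only once the new bond to C9 was in place. The forecaster held that the conjugation between C8 and N5 would be given up while C9 bridges the two. On the side of the migrating group, the forecaster thought that the imine nitrogen on C9 might help positive character at the bridging carbon, but it judged that this help would be outweighed by the charges building on N5 and C8. The forecaster concluded that the barrier should be large. The forecaster inferred that the saddle point of so costly a step should come late. It pictured the forming bond as a stretched single bond, and it expected the breaking bond to be pulled out clearly beyond its starting length, with the three atoms in a tight triangle.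

The geometry comes before the energies. The calculation places the starting bond as C8-C9 measuring 1.50 Å at the reactant end of the path, and the finished bond as C9-N5 measuring 1.47 Å at the product end of the path. Between these ends, the saddle point of the calculation shows 1.60 Å for C9-N5 and 1.82 Å for C8-C9 at the transition state. It is characterised by a single imaginary frequency of 562i cm-1. Within that mode, C8-C9 makes up 57% of the stretching of the two forming and breaking bonds in the imaginary mode, and C9-N5 makes up 43% of the stretching of the two forming and breaking bonds in the imaginary mode. On the course of the rearrangement, along the path the bonds change in one stage.

How far the electrons have moved at this geometry needs a convention: charges are IAO charges and bond orders are Wiberg bond orders in the IAO basis, at B3LYP-D3(BJ)/def2-SVP. The calculation gives a bond order of 0.66 for C9-N5 at the transition state and a bond order of 0.48 for C8-C9. Expressed as progress, C9-N5 stands at 70% of its change in bond order, while C8-C9 stands at 53% of its change in bond order. The calculation also finds that on average the two forming and breaking bonds stand at 62% of their change in bond order. The bond from N5 to the methylene carbon is drawn double on both sides, and the calculation gives a bond order of 1.59 for C1-N5.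

The charges on the three ring atoms can be followed in the same way. At the start the calculation gives C8 with a charge of 0.10 e at the reactant end of the path, C9 with a charge of 0.17 e and N5 with a charge of -0.20 e. At the saddle point it gives C8 with a charge of 0.00 e at the transition state, C9 with a charge of 0.26 e and N5 with a charge of -0.05 e.

What remains is the cost of reaching this triangle. For the energies, what follows is electronic energy at ωB97M-V/def2-TZVP on geometries from B3LYP-D3(BJ)/def2-SVP in the gas phase wherever nothing else is named, with each barrier counted from the minimum at the reactant end of the path. The calculation gives a barrier of 80.3 kcal/mol in electronic energy above the minimum at the reactant end of the path at ωB97M-V/def2-TZVP//B3LYP-D3(BJ)/def2-SVP in the gas phase. For the step from end to end it gives a reaction energy of 52.6 kcal/mol in electronic energy between the minima at the two ends of the path at ωB97M-V/def2-TZVP//B3LYP-D3(BJ)/def2-SVP in the gas phase.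

The verdicts can now be taken item by item. On the height of the saddle point, the blind forecast of 55.0 kcal/mol for the barrier in electronic energy above the minimum at the reactant end of the path at ωB97M-V/def2-TZVP//B3LYP-D3(BJ)/def2-SVP in the gas phase came out 25.3 kcal/mol too low. On its place along the path, the blind forecast that the transition state would be late holds: the saddle point is late. On the bond being made, the blind forecast of 1.75 Å for C9-N5 at the transition state came out 0.15 Å too long, which counts as a hit. On the bond being given up, the forecast of 2.05 Å for C8-C9 came out 0.23 Å too long.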